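Two bonds have to break in `CC(C)[C@:4]1(C(F)(F)F)[CH2:9][C:2](=O)[O:5]1>>CC(C)[C:4](C(F)(F)F)=[CH2:9].O=[C:2]=[O:5]`, C9-C2 and C4-O5, and no pair of atoms that is unbonded in the reactant becomes bonded. As drawn, from left to right, this step is a loss of carbon dioxide from a beta-lactone ([2+2] cycloreversion to an alkene).

The reactant `CC(C)[C@:4]1(C(F)(F)F)[CH2:9][C:2](=O)[O:5]1` holds a four-membered ring of three carbons and one oxygen: C4 is joined to C9, C9 to C2, C2 to O5, and O5 back to C4. All four ring bonds take part in the change. C9-C2 and C4-O5 break, while C9-C4 and O5-C2, single bonds as drawn in the ring, each rises to a double bond.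

C4 is a stereocentre as drawn. Beyond O5 and C9 it bears an isopropyl group and a trifluoromethyl group, and it carries no hydrogen. No bond inside either of these two groups changes. C9 is a ring methylene, with two hydrogens and no other substituent. C2 is the carbonyl carbon of the lactone: besides its ring bonds to C9 and O5, it bears a carbonyl oxygen outside the ring. That oxygen carries no label, and its double bond to C2 stands on both sides of the arrow. O5 bears nothing beyond C4 and C2.

The products are two separate molecules. In the alkene `[CH2:9]=[C:4](C(C)C)C(F)(F)F`, the C9-C4 double bond joins a terminal methylene to a carbon bearing the isopropyl and trifluoromethyl groups, and C4 is no longer a stereocentre. In `O=[C:2]=[O:5]`, C2 bears O5 and the carbonyl oxygen, each by a double bond.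

On geometries from B3LYP-D3(BJ)/def2-SVP throughout: electronic energies in the gas phase, with barriers from the reactant at its lowest located minimum. The barrier of this step: 39.1 kcal/mol at B3LYP-D3(BJ)/def2-SVP; 36.2 kcal/mol at B3LYP-D3(BJ)/def2-TZVP; the move, -2.9 kcal/mol. That move has a median of -3.1 kcal/mol in its class (166 steps computed alike) and runs from -3.9 kcal/mol to -2.3 kcal/mol in eight of ten: this step lies inside that span. Add the class's median to a barrier at B3LYP-D3(BJ)/def2-SVP: in eight of ten or more of these steps the sum lay within 0.8 kcal/mol of the barrier at B3LYP-D3(BJ)/def2-TZVP; on a next step of the class allow for as much. Tried on this step: 36.0 kcal/mol expected, 36.2 kcal/mol found at B3LYP-D3(BJ)/def2-TZVP: off by 0.2 kcal/mol, inside the allowance. On the same geometries the more reliable ωB97M-V/def2-TZVP gives this step a barrier of 44.4 kcal/mol.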